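In `N#C[C:2](=[CH2:9])[CH-:6][N+:4]#[C:3]c1cccc(Cl)c1>>N#C[C:2]1=[CH:6][N:4]=[C:3](c2cccc(Cl)c2)[CH2:9]1`, the methylene end C9 is attached to C2, which bears a cyano group, and the other reacting terminus, C3, bears a meta-chlorophenyl group. As drawn, from left to right, this step is a 1,5-electrocyclisation of a C-vinyl nitrile ylide. The reactant is an open chain that runs from C9 through C2, C6 and N4 to C3. C9 carries two hydrogens and is doubly bonded to C2; C6 carries one hydrogen and the formal negative charge; N4 carries the formal positive charge and is triply bonded to C3. The two ends of this chain join, and C3-C9 forms as a new single bond. C2-C9 drops to a single bond, C6-C2 rises to a double bond, and C3-N4 drops to a double bond. The product is a neutral five-membered ring holding one nitrogen; the formal charges of C6 and N4 are gone, and C9 is now a ring methylene bonded to both C2 and C3. The two barriers told here count from the reactant at its lowest located minimum; in this class one molecule passes through the saddle point; all at B3LYP-D3(BJ)/def2-SVP in the gas phase, the geometries and harmonic frequencies too. Zero-point energy is what a molecule's vibrations keep at absolute zero; a barrier takes in its change from starting point to saddle point. This step's barrier: 10.7 kcal/mol in electronic energy, 10.5 kcal/mol with zero-point energy; the correction is -0.2 kcal/mol. Four in five of 145 counted steps of the class show a correction from -0.6 kcal/mol to -0.2 kcal/mol, median -0.4 kcal/mol; this step's correction lies at the upper end of that range. The electronic barrier of a further step, lowered by 0.4 kcal/mol, estimates the barrier with zero-point energy; the margin, 0.2 kcal/mol, was enough for at least four in five counted steps. What the median correction gives here, 10.3 kcal/mol, misses the computed 10.5 kcal/mol by 0.2 kcal/mol: inside the margin.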